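Student: In `N#C[C@@H:8]1C[N:3]1[CH3:1]>>N#C[C:8]1=[N+:3]([CH2-:1])C1.[H][H]`, which bonds have to be made and broken at H8, H1, C1 and C8, and what barrier comes with them?

Tutor: A hydrogen-hydrogen bond forms, two carbon-hydrogen bonds break and a carbon-nitrogen single bond becomes a double bond: this step and the other members of its class, steps that start from one molecule, taken from two public data sets and computed anew, share this pattern of bonds. Membership goes by the changing bonds and by which of them share an atom, not by what else the molecule bears; the largest member has 7 non-hydrogen atoms.

Let us read the drawing of this member. The starting molecule, `[CH3:1][N:3]1C[C@H:8]1C#N`, is an aziridine: a three-membered ring of N3, C8 and one methylene carbon. N3 carries a methyl group whose carbon is C1, and H1 is one of the three hydrogens on that group. C8 carries the cyano group and H8, and it is drawn as a stereocentre. The two hydrogens in question stand on different carbons, C1 and C8. Both of these carbons are bonded to N3, and neither is bonded to the other, so the two hydrogens are joined through N3 and sit one atom apart from it on either side.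

Now the changes. C1-H1 breaks. C8-H8 breaks. H1-H8 forms, and this new bond makes the second product, `[H][H]`, a molecule of dihydrogen. The one molecule has thus become two. In the other product, `[CH2-:1][N+:3]1=[C:8](C#N)C1`, C1 is a methylene end with two hydrogens and a formal negative charge. N3 bears the formal positive charge and is drawn with a double bond to C8. C8 now has three neighbours, with the cyano group as its substituent, and it is no stereocentre in this drawing.

Both barriers count from the minimum at the reactant end of the path, at B3LYP-D3(BJ)/def2-SVP, with geometries and harmonic frequencies of that level, as an ideal gas at 298.15 K and 1 atm; in this class one molecule passes through the saddle point. The Gibbs free energy of activation is the electronic barrier plus the changes in zero-point energy and thermal enthalpy, plus the entropy term, which is minus the temperature times the change in entropy. This step's barrier is 77.4 kcal/mol in electronic energy and 72.1 kcal/mol in free energy: a correction of -5.3 kcal/mol. Counted over 40 of the class's steps, the correction has a median of -5.8 kcal/mol; the middle four fifths reach from -6.7 kcal/mol to -4.6 kcal/mol; the step told here lies inside that range. With 5.8 kcal/mol taken off, the electronic barrier met the barrier in free energy within 1.2 kcal/mol in at least four of five counted steps; the same serves for a further step of the class. What the median correction gives here, 71.6 kcal/mol, misses the computed 72.1 kcal/mol by 0.5 kcal/mol: inside the margin.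

How often such an estimate holds was counted on some computed cases of the class; for further cases it may hold less often.

B3LYP-D3(BJ)/def2-SVP puts this step's electronic barrier too low: on the same geometries ωB97M-V/def2-TZVP gives 87.8 kcal/mol.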